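`COC(=O)[N-:7][N+:1](C)=[CH2:4].N#CC[C:9]#[CH:2]>>COC(=O)[N:7]1[N:1](C)[CH2:4][C:9](CC#N)=[CH:2]1`

`CCC(=O)[N-:7][N+:1](C)=[CH2:4].N#CC[C:9]#[CH:2]>>CCC(=O)[N:7]1[N:1](C)[CH2:4][C:9](CC#N)=[CH:2]1`

The pair shown is made of two reactions of a single class: each time, from left to right as drawn, a 1,3-dipolar cycloaddition of an azomethine imine to an alkyne.

A single group separates the two reactions: the methoxy member has a methoxy group on the carbonyl carbon, and the ethyl member has an ethyl group on that carbon. In both members the left-hand side holds two molecules. One is the azomethine imine, in which N7, bearing the carbonyl carbon and a formal negative charge, is bonded to N1, which bears a methyl group and a formal positive charge and is double-bonded to the methylene carbon C4. The other is the alkyne, with the triple bond C9-C2, a terminal hydrogen on C2 and a cyanomethyl group on C9. The right-hand side holds one neutral molecule, with a five-membered ring of N7, N1, C4, C9 and C2. Two bonds form, C4-C9 and N7-C2, and they close this ring. C4-N1 drops to a single bond, C9-C2 stands as a double bond on the right-hand side, and the formal charges are gone. On each side the changed group stands on the carbonyl carbon, which is bonded to N7, and is one atom removed from N7, whose bonds change.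

The same structures, optimised at B3LYP-D3(BJ)/def2-SVP, are used for both kinds of energy, and the harmonic frequencies come from that level; right-hand side less left-hand side, taken between the separate, relaxed molecules of the two sides: that is either member's reaction energy; lower means further towards the negative; at 1.0 kcal/mol or less apart, two reaction energies are too close to call; the four reaction energies are computed at B3LYP-D3(BJ)/def2-SVP for the gas phase; the zero-point-corrected energy of a molecule is its electronic energy together with what its harmonic vibrations hold at absolute zero. In electronic energy, -71.4 kcal/mol is computed as the reaction energy of the methoxy member, -68.0 kcal/mol as that of the ethyl member, so that the methoxy member lies 3.4 kcal/mol lower. The methoxy member's reaction energy in the zero-point-corrected energy amounts to -67.0 kcal/mol, the ethyl member's to -63.6 kcal/mol: a difference of 3.4 kcal/mol, and the methoxy member lies lower. On paper, the ethyl member's reaction forwards and the methoxy member's backwards add up to an exchange, whose energy is the ethyl member's reaction energy less the methoxy member's. Between electronic energy and the zero-point-corrected energy the shifts in reaction energy are +4.4 kcal/mol for the methoxy member, +4.4 kcal/mol for the ethyl member; the difference is +3.4 kcal/mol both times: unchanged to the tenth. For this class the count runs over 263 pairs, which draw on 257 reactions: the median sizes are 4.4 kcal/mol for the shift of a reaction energy and 0.1 kcal/mol for the change of a difference; in eight pairs out of ten the change stays at 0.3 kcal/mol or less; for the 197 pairs that can be ranked in electronic energy, the ranking in the zero-point-corrected energy is the same in 194, reversed in none and too close to call in 3; the pairs counted for the class include this pair. On a further pair from this class, the difference in electronic energy serves as the estimate in the zero-point-corrected energy, to within 0.3 kcal/mol eight times out of ten; of the 197 ranked pairs the ranking survives in 194; for a single reaction energy the median shift is 4.4 kcal/mol: at least twice a difference's 0.1 kcal/mol; what is measured is the change of the kind of energy, not the error of the harmonic treatment. In this pair the difference is the same to the tenth at both settings, within the rule's 0.3 kcal/mol; the ranking is the same both times: the methoxy member lies lower in electronic energy and in the zero-point-corrected energy.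

How often such an estimate holds was counted on some computed cases of the class; for further cases it may hold less often.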